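`O=[C:6]=[CH:8]Br.COC(=O)[CH:7]=[O:4]`

Four bonds change in this step: C8-C7 forms, C6-O4 forms, C8-C6 drops to a single bond and C7-O4 drops to a single bond. The whole reaction, with labels on the reacting atoms, is `O=[C:6]=[CH:8]Br.COC(=O)[CH:7]=[O:4]>>COC(=O)[C@@H:7]1[C@@H:8](Br)[C:6](=O)[O:4]1`.

One partner is bromoketene, `O=C=CBr`, labelled `O=[C:6]=[CH:8]Br`. C6 is its central carbon: it carries the terminal oxygen by a double bond, is doubly bonded to C8 as well, and bears no other substituent. C8 is the end carbon of the ketene and carries one bromine atom and one hydrogen atom.

The other partner is methyl glyoxylate, `COC(=O)C=O`, labelled `COC(=O)[CH:7]=[O:4]`. C7 is its aldehyde carbon: it holds one hydrogen atom, is doubly bonded to O4, and is joined directly to the carbonyl carbon of a methyl ester group. O4 is the aldehyde oxygen and has no other neighbour. The ester group is drawn unchanged on both sides of the arrow.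

The product is a beta-lactone, `COC(=O)[C@H]1OC(=O)[C@@H]1Br`, labelled `COC(=O)[C@@H:7]1[C@@H:8](Br)[C:6](=O)[O:4]1`. Its ring is four-membered and contains three carbon atoms and one oxygen atom. Going round the ring, the atoms run C6, C8, C7, O4 and back to C6. C6 is the lactone carbonyl carbon and keeps its exocyclic oxygen. C8 keeps its bromine and hydrogen atoms and stands next to C6. C7 keeps its hydrogen atom and the methyl ester group, and stands between C8 and the ring oxygen O4. The bromine atom and the ester group therefore sit on neighbouring ring carbons. Both C7 and C8 are stereocentres in the product, each drawn with a defined configuration.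

31 reactions that we have computed ourselves make up a card of this reaction's class: each, as drawn, a [2+2] cycloaddition of a ketene with a carbonyl compound to a beta-lactone, each with a path that joins its two ends; all of them pair a monosubstituted ketene with an aliphatic aldehyde, and have 9 to 12 non-hydrogen atoms in all. A barrier counts from the separated molecules; all energies are electronic, at ωB97M-V/def2-TZVP//B3LYP-D3(BJ)/def2-SVP in the gas phase. Eight of ten barriers of the card lie between 11.7 kcal/mol and 23.1 kcal/mol; the median is 17.9 kcal/mol. As an estimate for a member left out, the median of the others has a mean absolute error of 3.3 kcal/mol; for 48% of the members it lies within two kcal/mol. Left out in its turn, this reaction is given 17.8 kcal/mol. Calculated, the barrier is 18.0 kcal/mol. Against the card's middle eight tenths this barrier lies inside the span. The estimate came out 0.2 kcal/mol too low, a miss smaller than the card's mean error of 3.3 kcal/mol. At the saddle point, for C8-C7 the card's middle eight tenths run from 2.10 Å to 2.45 Å, the card's estimate is 2.33 Å, the calculated length 2.29 Å; for C6-O4 the card's middle eight tenths run from 1.68 Å to 2.10 Å, the card's estimate is 1.81 Å, the calculated length 1.85 Å. Judged by how far the bond changes have come, the transition state is early.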